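`O=S(c1c(cc(cc1C)C)C)(N1CCC[C@@H]1C[NH:4][C:2](=[O:6])[C:7]([NH:8][c:5]1c(ccc[cH:9]1)C#N)=[O:3])=O`

How high is the barrier to turning the C7-N8 bond in this molecule? The answer starts at the drawing: `O=S(c1c(cc(cc1C)C)C)(N1CCC[C@@H]1C[NH:4][C:2](=[O:6])[C:7]([NH:8][c:5]1c(ccc[cH:9]1)C#N)=[O:3])=O`. C7 carries O3 and is bonded to C2, which carries O6, and this oxalyl unit sits between N4 and N8. N4 leads through a methylene group to a pyrrolidine ring, whose nitrogen bears a sulfonyl group that carries a trimethylphenyl ring. N8 holds H8 and an aromatic ring joined through C5; one ring carbon beside C5 bears a cyano group, and C9 lies on the other side. What happens here is a rotation about the carbon-nitrogen bond in an N-aryl amide. The moving part is C7-N8, with O3 at one end and H8 and C5 at the other, and every bond stays intact. Energies and geometries were obtained with OrbMol v2, a neural network potential.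

The forecaster first looked at the starting form, with the ring beside O3 and H8 turned toward O6 in a weak contact, and judged it well stabilised, helped by the hydrogen on C9 resting near O3. It reasoned that turning the bond would break the donation from the nitrogen into the C7 carbonyl, and that the electron-poor oxalyl carbonyl, pulling hard on that lone pair, would raise the barrier. It also saw that the cyano-bearing ring shared the same lone pair and could partly compensate at the saddle, which would lower the barrier. With some added cost for losing the contact between H8 and O6, it placed the barrier a little below that of a plain alkyl amide. In the end form it saw H8 facing O3, the ring pushed against the C2 carbonyl and twisted out of conjugation, and the carbonyl dipoles and nitrile poorly placed, and it put that form clearly above the start. At the saddle it pictured the bond losing its double-bond character and the nitrogen pyramidalising, which would stretch C7-N8.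

Barriers count from the first minimum, in gas-phase electronic energy. The calculation returns an 18.3 kcal/mol barrier. The path was followed from a single starting conformer. The guess for the barrier, 17.0 kcal/mol, turned out 1.3 kcal/mol too low. The step ends 4.0 kcal/mol above its start, which leaves a return barrier of 14.3 kcal/mol. The guess for the end minus the start, 6.5 kcal/mol, ended up 2.5 kcal/mol too high. The potential imitates ωB97M-V in def2-TZVPD.

The geometry of the step can now be read point by point. C5 and H8 trade places: C5 is on the side of O3 in the form it leaves, H8 in the form it reaches. The torsion angle O3-C7-N8-H8 passes from about 175° in the form it leaves to 116° in the transition structure and to about 5° in the form it reaches. The torsion O3-C7-N8-C5 goes from about 0° in the form it leaves to -112° in the transition structure and to about -170° in the form it reaches. At the transition state both groups on N8 lean away from O3, one on each face of the carbonyl plane. In the form it leaves C7-N8 is 1.35 Å, at the transition state 1.43 Å, in the form it reaches 1.36 Å. On the axis at the transition state the forecaster said 1.42 Å, which is 0.01 Å too short. C7-C2 is 1.54 Å at all three points. The total of the bond angles around N8 goes from 360° in the form it leaves to about 345° at the saddle point and to 360° in the form it reaches. The distance H8···O6 is 2.2 Å in the form it leaves, 2.7 Å at the saddle point and 3.8 Å in the form it reaches. The group joined through N8-C5 turns as well, and the tilt about N8-C5, counted from flat, moves from about 60° through about 15° at the saddle point to about 50°. In the form it leaves the twist about C2-C7 (zero when flat) is about 0°, at the transition state about 15°, in the form it reaches about 15°. Just one of the two paths over the top was computed.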